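`[H]/[N:8]=[C:9](\N)C[CH:7](C=C)[NH2:3]`

Six atoms make up the ring at the saddle point in which the bonds change: H3, N3, C7, H7, C9 and N8. The starting material is `[H]/N=C(\N)CC(N)C=C`, with labels `[H]/[N:8]=[C:9](\N)C[CH:7](C=C)[NH2:3]`. It carries an amine nitrogen N3 on C7, next to a vinyl group, and one methylene link away sits C9, which is doubly bonded to N8 and also holds an amino group. The product is `[H]/N=C(\C=C)CC(N)N`.

Reading the two structures side by side, two hydrogens change places. C7-H7 breaks and C9-H7 forms. N3-H3 breaks and N8-H3 forms. C7-N3 rises to a double bond, and C9-N8 drops to a single bond. In effect the amine end hands a pair of hydrogens to the amidine end of the same molecule, and the new imine stands beside the vinyl group.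

For anyone planning around such a step, the practical questions are these. How high is the barrier? How far does that number depend on the level at which the energy is taken? A word on conventions comes before any energy: the level is B3LYP-D3(BJ)/def2-SVP in the gas phase and the energies are given in electronic energy, unless something else is named; a barrier is counted from the minimum at the reactant end of the path.

For the hydrogen handover, with the saddle point and the minima on both sides kept as optimised at B3LYP-D3(BJ)/def2-SVP, the barrier in electronic energy above the minimum at the reactant end of the path in the gas phase comes to 59.6 kcal/mol at B3LYP-D3(BJ)/def2-SVP, 61.3 kcal/mol at B3LYP/def2-SVP and 67.2 kcal/mol at ωB97M-V/def2-TZVP.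

Next comes the energy balance between the two ends. At the geometry's own level the computed result is a reaction energy in electronic energy between the minima at the two ends of the path at B3LYP-D3(BJ)/def2-SVP in the gas phase that comes to 4.8 kcal/mol. A single point with the dispersion term left off yields a reaction energy in electronic energy between the minima at the two ends of the path at B3LYP/def2-SVP//B3LYP-D3(BJ)/def2-SVP in the gas phase that comes to 4.8 kcal/mol. The third level returns a reaction energy in electronic energy between the minima at the two ends of the path at ωB97M-V/def2-TZVP//B3LYP-D3(BJ)/def2-SVP in the gas phase that comes to 5.1 kcal/mol.

Now the shifts in the barrier against the geometry's own level, in the same order. In electronic energy in the gas phase, the change from B3LYP-D3(BJ)/def2-SVP to B3LYP/def2-SVP//B3LYP-D3(BJ)/def2-SVP raises the barrier, counted from the minimum at the reactant end of the path, by 1.7 kcal/mol. In electronic energy in the gas phase, the change from B3LYP-D3(BJ)/def2-SVP to ωB97M-V/def2-TZVP//B3LYP-D3(BJ)/def2-SVP raises the barrier, counted from the minimum at the reactant end of the path, by 7.5 kcal/mol.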